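`C[C:2]1=[C:9](F)[C@H:3]2CC[C@@H:4]1[C:8]2=[O:7]`

Bonds to track, by label: C3-C8, C4-C8, C3-C9, C2-C4, C9-C2 and C8-O7, all in this one step: `C[C:2]1=[C:9](F)[C@H:3]2CC[C@@H:4]1[C:8]2=[O:7]>>C[C:2]1=[CH:4]CC[CH:3]=[C:9]1F.[C-:8]#[O+:7]`. The step drawn here, read from left to right, is a cheletropic loss of carbon monoxide from a cyclic ketone to a diene.

Start with the reactant, `C[C:2]1=[C:9](F)[C@H:3]2CC[C@@H:4]1[C:8]2=[O:7]`. It is a bridged bicyclic ketone with seven ring carbons. C3 and C4 are the two bridgeheads, and each carries one hydrogen. Three bridges run between them. One is C8 alone, the carbonyl carbon, double-bonded to O7 and bearing nothing else. A second is C9 and C2, joined by the ring double bond. The third is a pair of unlabelled methylene groups, untouched in this step. C9 carries the fluorine and is bonded to C3; C2 carries the methyl group and is bonded to C4. The two bridgeheads are different as drawn: C3 has the fluorine-bearing carbon as its neighbour, C4 the methyl-bearing carbon. Leave out C8 and the other six ring carbons make a six-membered ring, with C8 spanning it from C3 to C4.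

Two bonds break: C3-C8 and C4-C8, the two single bonds that tie C8 to the framework. No bond forms between atoms that are apart in the reactant. The other four labelled bonds join atoms already bonded and change in order alone. C3-C9 rises to a double bond, C2-C4 rises to a double bond, and C9-C2 drops to a single bond. C8-O7 is double in the reactant and triple in `[C-:8]#[O+:7]`, carbon monoxide, drawn with a formal minus charge on C8 and a formal plus charge on O7. What is new in the diene `C[C:2]1=[CH:4]CC[CH:3]=[C:9]1F` is its pair of ring double bonds, joined through C9-C2, with the fluorine and the methyl group on the two inner carbons and one hydrogen on each outer carbon, C3 and C4.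

Both barriers count from the reactant at its lowest located minimum, at B3LYP-D3(BJ)/def2-SVP, with geometries and harmonic frequencies of that level, as an ideal gas at 298.15 K and 1 atm; in this class one molecule passes through the saddle point. From electronic to Gibbs free energy a barrier adds three changes: zero-point energy, thermal enthalpy, and entropy times minus the temperature. A correction of -3.7 kcal/mol leads from 34.0 kcal/mol in electronic energy to 30.3 kcal/mol in free energy. The entropy term alone comes to -1.6 kcal/mol: a single molecule keeps its translation and nearly all its rotation on the way to the saddle point. 383 reactions of the class are counted: their median correction is -3.0 kcal/mol, and four of five run from -3.6 kcal/mol to -2.4 kcal/mol; here it lies under that range. A margin of 0.6 kcal/mol around the electronic barrier less 3.0 kcal/mol took in at least four in five of these reactions: keep it for a further reaction. For this reaction the median correction gives 31.0 kcal/mol, the computed barrier 30.3 kcal/mol: a gap of 0.7 kcal/mol, outside the margin.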